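`CC1(C)C[C@H:1]2[N:7]=[N:3][C@@H:8]1[CH:2]=[N:6]2`

A: Start with what sits around the reacting atoms. C8 has two carbon neighbours: the carbon bearing the two methyl groups and the imine carbon C2. C1 has a methylene group and the imine nitrogen N6 beside it. N6 is double-bonded to C2. N7 and N3 are joined by a double bond, and they bridge C1 and C8.

B: Write the step out.

A: The step as drawn is `CC1(C)C[C@H:1]2[N:7]=[N:3][C@@H:8]1[CH:2]=[N:6]2>>CC1(C)C[CH:1]=[N:6][CH:2]=[CH:8]1.[N:3]#[N:7]`.

A: The step drawn here, read from left to right, is a retro-Diels-Alder loss of dinitrogen from the bicyclic adduct of an azine and an alkene.

B: Which bonds go?

A: C8-N3 and N7-C1 break, and N3 and N7 leave as dinitrogen. In the remaining ring, C1-N6 rises to a double bond, C8-C2 rises to a double bond, and N6-C2 drops to a single bond.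

B: What would one expect from these structures?

A: The forecaster reasoned that the exceptionally strong triple bond would make the loss of dinitrogen strongly downhill, so the transition state should come early. It pictured one concerted event with a single saddle and no intermediate.

B: Would the two breaking bonds behave alike?

A: The forecaster thought they would differ. It reasoned that stretching C8-N3 would put developing electron density into an azaallyl arrangement with C2. It judged N6 a less effective partner for delocalising an incipient radical centre on C1. It expected C8-N3 to run ahead of N7-C1. It guessed a definite barrier height as well.

B: Now the calculation. What are the terms?

A: From here on, energies are given in electronic energy at B3LYP-D3(BJ)/def2-SVP in the gas phase, unless something else is named, and a barrier is counted from the minimum at the reactant end of the path. Also, by bond order is meant the Wiberg bond order in the IAO basis, by charge the IAO charge.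

B: Where does the transition state lie?

A: The transition state comes at 28% of the stretch of the path in which the bonds change. The blind forecast that the transition state would be early holds: judged by how far the bond changes have come, the transition state is early.

B: How do C8-N3 and N7-C1 stand there?

A: At 28% of the stretch of the path in which the bonds change the electronic energy at B3LYP-D3(BJ)/def2-SVP in the gas phase is 8.2 kcal/mol above the minimum at the reactant end of the path, with C8-N3 at 1.86 Å (bond order 0.56), N7-C1 at 1.81 Å (0.57).

B: Do those two bonds change together or one after the other?

A: The blind forecast that C8-N3 would change before N7-C1 along the path does not hold: along the path C8-N3 and N7-C1 change together. C8-N3 is half changed at 34% of the stretch of the path in which the bonds change, and N7-C1 is half changed at 35% of that stretch. C8-N3 and N7-C1 are about equally far along at the transition state.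

B: And the shape of the whole path?

A: For that shape, the blind forecast that the path would run in one stage holds: the path runs in one stage.

B: How high is the barrier?

A: The calculation arrives at a barrier of 11.7 kcal/mol in electronic energy above the minimum at the reactant end of the path at ωB97M-V/def2-TZVP//B3LYP-D3(BJ)/def2-SVP in the gas phase. The path itself carries a barrier of 8.2 kcal/mol in electronic energy above the minimum at the reactant end of the path at B3LYP-D3(BJ)/def2-SVP in the gas phase. The blind forecast of 27.0 kcal/mol for the barrier in electronic energy above the minimum at the reactant end of the path at B3LYP-D3(BJ)/def2-SVP in the gas phase lies 18.8 kcal/mol over the calculated value.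

B: Where do C8-N3 and N7-C1 stand further along?

A: At 77% of the stretch of the path in which the bonds change the electronic energy at B3LYP-D3(BJ)/def2-SVP in the gas phase is 12.0 kcal/mol below the minimum at the reactant end of the path, with C8-N3 at 2.33 Å (bond order 0.10), N7-C1 at 2.32 Å (0.10). At 77% of that stretch the path is not yet at its end: the energy there lies 21.0 kcal/mol above the minimum at the product end of the path. The step has a reaction energy in electronic energy between the minima at the two ends of the path at B3LYP-D3(BJ)/def2-SVP in the gas phase that comes to -33.0 kcal/mol.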